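Read the groups around the reacting atoms off the drawing: `O=C(NC[C@]1([OH:9])CCCC(F)(F)CC1)c1cc(-c2ncc(F)cn2)ccc1Cl.Cn1cc[n+:8]([C:2](C)=O)c1.CC(C)[C:6](=O)[O-:7]>>C[C:2](=O)[O:9][C@@]1(CNC(=O)c2cc(-c3ncc(F)cn3)ccc2Cl)CCCC(F)(F)CC1.CC(C)[C:6](=O)[OH:7].Cn1cc[n:8]c1`. O9 is a hydroxyl oxygen that carries H9, and its carbon also bears a methylene group linked to an amide nitrogen. The ring of the substrate has seven members, with two fluorines on one ring carbon. C2 is an acetyl carbon: it bears a methyl group and a carbonyl oxygen, and it is bonded to N8 of a methylimidazolium ring that holds the positive charge. O7 is an oxygen of the isobutyrate, which carries the negative charge. O9-C2 and H9-O7 form, and C2-N8 and O9-H9 break.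

As drawn, the step is an acyl transfer from an acyl imidazolium ion to an alcohol, with a carboxylate taking the proton.

The forecaster had the drawings, the changing bonds, the method and what was asked, and no number. The forecaster reasoned that the acetyl methylimidazolium should be a very strong electrophile with an excellent leaving group, and that this would favour an easy step. The forecaster argued that the tightly bound ion pair in the gas phase would have to give up part of its binding, and that this should oppose the attack. It reasoned that charge neutralisation should help. The forecaster reasoned that the carboxylate should be a much stronger base than the alcohol oxygen once that oxygen began bonding to the cationic carbon, and that the proton should be largely transferred at the transition state. The forecaster expected tetrahedral character at C2 to stretch C2-N8 at the transition state, and that bond should remain unbroken.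

How far apart do the reacting atoms sit at the transition state? The calculation finds 1.87 Å for O9-C2 and 1.11 Å for H9-O7 and 1.53 Å for C2-N8 and 1.33 Å for O9-H9 in the transition structure. Beside these stand C2-N8 measuring 1.46 Å at the path's reactant end and O9-H9 measuring 1.00 Å at the reactant end of the path. Set against them are O9-C2 measuring 1.37 Å at the path's product end and H9-O7 measuring 0.98 Å at the product end. Around the proton, the blind guess of 1.12 Å for H9-O7 at the saddle point was 0.01 Å too long. The forecast of 1.62 Å for C2-N8 proved 0.09 Å too long.

Bond orders give a second view of the same structure. The bond orders are of Wiberg's kind, from GFN2-xTB. The two heavy-atom bonds at C2 show a bond order of 0.41 for O9-C2 in the transition structure and a bond order of 0.80 for C2-N8. The two bonds to the proton come to a bond order of 0.26 for O9-H9 and a bond order of 0.56 for H9-O7. On the isobutyrate there is also a bond order of 1.29 for C6-O7.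

How high is the climb? The measure is gas-phase electronic energy, from the minimum on the reactant side; at the start of the path the molecules lie together as one complex. The structures and energies are those of a neural network potential, OrbMol v2. The potential was fitted to ωB97M-V/def2-TZVPD. A small network taught on like steps at the potential's target DFT level adjusted the electronic energies and left the geometries unchanged. The step has to clear a 10.2 kcal/mol barrier. The blind forecast of 14.0 kcal/mol for the barrier proved 3.8 kcal/mol too high. Where does the step come out? The calculation places it at a -14.9 kcal/mol reaction energy between the two end minima, with the products still together as one complex. Just one starting arrangement and conformer of the partners was followed. Electronic energies hold no zero-point energy, and a hydrogen moves in this step. Not drawn is a hydrogen bond at all three points, from a hydrogen on nitrogen that stays on its atom to an oxygen (one bond from C6). The path ends with the imidazole off the carbon, and a shallow adduct in between cannot be ruled out at the reference level.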